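The forecaster could see the two drawn reactants, the product, the list of bonds that change, and the method that would be applied; it saw none of the calculated energies, lengths or charges. The reaction is `C/[CH:7]=[CH:8]\N.C[C:2](N)=[O:4]>>C[C@@:2]1(N)[O:4][C@@H:8](N)[C@H:7]1C`. In the naming used from here on, partner A is `C/[CH:7]=[CH:8]\N`, which bears C7 and C8, and partner B is `C[C:2](N)=[O:4]`, which bears C2 and O4. The drawn structures show what has to happen. C2-C7 forms and O4-C8 forms, and the four labelled atoms then make up the four-membered ring of the product `C[C@@H:7]1[C@H:8](N)[O:4][C@@:2]1(C)N`. C8 carries an amino group and C7 a methyl group; C2 carries both an amino group and a methyl group.

From these structures the forecaster reasoned toward a polar closure. It reasoned that a synchronous closure of two double bonds into such a ring would be disfavoured, so the two new bonds should develop unevenly. The forecaster pictured the nitrogen on C8 pushing electron density onto C7, so that C7 would act as the attacking end. The forecaster thought that C2 would be the attacked end, and it thought that the amino group on C2 would make this carbon a poor target. It therefore expected the carbon-carbon contact to be the shorter of the two at the transition state. The ring-closing contact of oxygen to C8 should, in the forecaster's view, remain the longer one. The forecaster argued that the product would give up the stabilisation of the amide group and would carry the cost of a small ring. It expected a high barrier on these grounds, and it expected a product that would not lie below the reactants. The forecaster concluded that the transition state should be late.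

Now the calculation, geometry first. The reacting atoms form a ring of four atoms at the saddle point, and the calculation gives 1.72 Å for C2-C7 and 2.34 Å for O4-C8 at the transition state. For reference, the finished ring has a C2-C7 distance of 1.55 Å at the product end of the path and an O4-C8 distance of 1.45 Å. For the electronic description, charges are IAO charges and bond orders are Wiberg bond orders in the IAO basis, at B3LYP-D3(BJ)/def2-SVP. By this measure, C2-C7 stands at 72% of its change in bond order at the transition state, whereas O4-C8 stands at 21% of its change in bond order. As for the sequence, along the path C2-C7 changes before O4-C8, and the path has a single stage. The flow of charge between the molecules is also given: partner A has given up 0.49 e of charge at the transition state. On the oxygen the calculation finds -0.49 e on O4 at the reactant end of the path and -0.72 e on O4 at the transition state. The frontier orbitals can be set against this flow: the gap from the HOMO of partner B to the LUMO of partner A at B3LYP-D3(BJ)/def2-SVP, 8.0 eV, is larger than the gap from the HOMO of partner A to the LUMO of partner B at B3LYP-D3(BJ)/def2-SVP, 6.1 eV.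

The height of the saddle point is the remaining question. For what follows, energies are given in electronic energy at ωB97M-V/def2-TZVP//B3LYP-D3(BJ)/def2-SVP in the gas phase, unless something else is named, and a barrier is counted from the separated molecules. The calculation gives a barrier of 45.1 kcal/mol in electronic energy above the separated molecules at ωB97M-V/def2-TZVP//B3LYP-D3(BJ)/def2-SVP in the gas phase. The cost can be split into the bending of each molecule and the contact between them. On the bending, the electronic distortion energy of partner B at B3LYP-D3(BJ)/def2-SVP in the gas phase, 41.3 kcal/mol, is larger than that of partner A, 15.5 kcal/mol. Against this the calculation sets an electronic interaction energy of -11.7 kcal/mol between the two distorted partners at the transition state at B3LYP-D3(BJ)/def2-SVP in the gas phase.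

The guesses can now be taken one at a time. On the height: the blind forecast of 38.0 kcal/mol for the barrier in electronic energy above the separated molecules at ωB97M-V/def2-TZVP//B3LYP-D3(BJ)/def2-SVP in the gas phase came out 7.1 kcal/mol too low. On the carbon-carbon contact: the blind forecast of 2.02 Å for C2-C7 at the transition state came out 0.30 Å too long. On the contact of oxygen with carbon: the forecast of 2.35 Å for O4-C8 came out 0.01 Å too long, which counts as a hit. For the position along the path, on average the two forming bonds stand at 46% of their change in bond order. On that position: the blind forecast that the transition state would be late does not hold: this is a central transition state.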